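`O=c1o[cH:5][cH:2][cH:9][cH:4]1.[CH:6]#[CH:7]>>O=C1O[C@H:5]2[CH:2]=[CH:9][C@@H:4]1[CH:6]=[CH:7]2`

`O=c1o[cH:5][cH:2][cH:9][cH:4]1.C1CC1[C:6]#[CH:7]>>O=C1O[C@@H:5]2[CH:2]=[CH:9][C@H:4]1[C:6](C1CC1)=[CH:7]2`

The pair shown is made of two reactions of a single class: each time, from left to right as drawn, a Diels-Alder reaction of a 2-pyrone with an alkyne.

Same in the hydrogen member and the cyclopropyl member: the left-hand side holds the pyrone, its ring running from the ring oxygen through C5, C2, C9 and C4 to the carbonyl carbon, plus an alkyne with the triple bond C6-C7. The right-hand side is one molecule, a bicycle with C4 and C5 as bridgeheads, joined by three two-atom bridges: C9-C2, C6-C7, and the ring oxygen with the carbonyl carbon. Bond changes, told once for the two reactions: C4-C6 and C5-C7 are new bonds, present only on the right-hand side. No bond is gone outright. C2-C5 and C4-C9 each drop to a single bond, and C9-C2 rises to a double bond. C6-C7, triple on the left, is double on the right. The one changed group stands on C6: a hydrogen in the hydrogen member, a cyclopropyl ring in the cyclopropyl member. On the left-hand side C6 is an alkyne carbon bonded to C7. On the right-hand side C6 is a doubly bonded carbon that also holds the new bond to C4. On each side, then, the group stands directly on an atom whose bonds change.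

The four reaction energies are computed at B3LYP-D3(BJ)/def2-SVP for the gas phase; reactants and products keep the structures optimised at B3LYP-D3(BJ)/def2-SVP, where their harmonic frequencies are computed as well; one definition serves both members: right-hand side less left-hand side, taken between the separate, relaxed molecules of the two sides; lower means more negative or less positive, and a lower member is named only where the two differ by more than 1.0 kcal/mol; free energy is meant at 298.15 K, with each molecule as an ideal gas at 1 atm; a product that is one molecule has less free motion than the two reactants had, and only the free energy counts that loss of entropy. In electronic energy, -37.4 kcal/mol is computed as the reaction energy of the hydrogen member, -37.4 kcal/mol as that of the cyclopropyl member; the two are the same to the tenth: too close to call. Taken in free energy, the reaction energy is -21.4 kcal/mol in the hydrogen member's case and -19.3 kcal/mol in the cyclopropyl member's, so that the hydrogen member lies 2.1 kcal/mol lower. On paper, the cyclopropyl member's reaction forwards and the hydrogen member's backwards add up to an exchange, whose energy is the cyclopropyl member's reaction energy less the hydrogen member's. From electronic energy to free energy, +16.0 kcal/mol is the shift of the hydrogen member's reaction energy and +18.1 kcal/mol that of the cyclopropyl member's: the difference goes from 0.0 kcal/mol to +2.1 kcal/mol, a change of 2.1 kcal/mol. For this class the count runs over 533 pairs, which draw on 315 reactions: the median shift of a reaction energy is 17.9 kcal/mol in size, the median change of a difference 0.6 kcal/mol; eight in ten differences change by 1.9 kcal/mol or less; a lower member is named in electronic energy in 414 pairs; in free energy that member stays lower in 359, gives way in 2, and the call is too close in 53; this pair is one of the pairs counted for the class. Looking ahead to the next pair of this class, no correction is applied: the difference in electronic energy is taken over in free energy, and eight times out of ten that misses by 1.9 kcal/mol or less; the lower member stays the lower in 359 of 414 pairs that can be ranked; single reaction energies are shifted at least twice as much, 17.9 kcal/mol against 0.6 kcal/mol in the median; the accuracy of the harmonic treatment is not what these counts test. In this pair the difference changes by 2.1 kcal/mol, outside the rule's 1.9 kcal/mol; no ranking can be given in electronic energy; in free energy the hydrogen member is the lower.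

How often such an estimate holds was counted on some computed cases of the class; for further cases it may hold less often.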